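A: Here is the step as drawn: `CC1CCC[C:2](=[O+:3][O-:5])[CH2:1]CC1>>C[C@H]1CCC/[C:2]([O:3][OH:5])=[CH:1]\CC1`. The ring has eight members and carries a methyl group, with three methylene groups between that ring carbon and C2 and two between it and C1. C2 holds the oxygen chain: O3 sits on C2 with a formal plus charge, and O5 sits on O3 with a formal minus charge. Next to C2 stands C1, a ring methylene, and H1 is one of its two hydrogens.

B: And what has to change?

A: The H1-C1 bond breaks and the H1-O5 bond forms. C1-C2 rises to a double bond, and C2-O3 drops to a single bond. The step drawn here, read from left to right, is a 1,4-shift of a hydrogen from the syn alkyl group of a carbonyl oxide to its end oxygen. Hydrogen shifts across the eight-membered ring were not computed, so the 1,4-shift is not shown to be the fastest path of this carbonyl oxide.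

B: So H1 has to travel from C1 to O5, with C2 and O3 in the chain between them. How long are its two bonds at the saddle point, and how far has each come?

A: The saddle point shows 1.37 Å for H1-O5 and 1.35 Å for H1-C1 at the transition state. The ends of the path have an H1-C1 distance of 1.11 Å at the reactant end of the path and an H1-O5 distance of 0.97 Å at the product end of the path. For progress, by bond order is meant the Wiberg bond order in the IAO basis, by charge the IAO charge, at B3LYP-D3(BJ)/def2-SVP. H1-C1 and H1-O5 are about equally far along at the transition state. On average the two forming and breaking bonds stand at 43% of their change in bond order at the transition state, with a synchronicity of 0.95 at the transition state. The saddle point is central, and along the path the bonds change in one stage.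

B: What about the chain that carries H1, C1-C2 and C2-O3?

A: The optimised saddle point has a bond order of 1.32 for C1-C2 at the transition state and a bond order of 1.30 for C2-O3.

B: What does the charge do at the two ends of the transfer?

A: The calculation has H1 with a charge of 0.16 e at the reactant end of the path and H1 with a charge of 0.24 e at the transition state. At the receiving end it has O5 with a charge of -0.47 e at the reactant end of the path and O5 with a charge of -0.41 e at the transition state.

B: How high is the climb?

A: For the energies, energies are given in electronic energy at ωB97M-V/def2-TZVP//B3LYP-D3(BJ)/def2-SVP in the gas phase and a barrier is counted from the reactant at its lowest located minimum, unless something else is named. On the geometries optimised at B3LYP-D3(BJ)/def2-SVP, the saddle point's and those of the minima on both sides, the barrier in electronic energy above the reactant at its lowest located minimum in the gas phase comes to 20.6 kcal/mol at B3LYP-D3(BJ)/def2-SVP, 22.8 kcal/mol at B3LYP/6-31G(d), 22.4 kcal/mol at M06-2X/6-311+G(d,p), 22.0 kcal/mol at M06-2X/def2-TZVP and 20.8 kcal/mol at ωB97M-V/def2-TZVP.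

B: And with a continuum around the molecule?

A: At B3LYP-D3(BJ)/def2-SVP, in electronic energy, the SMD (solvation model based on density) continuum model of toluene in place of the gas phase raises the barrier, counted from the reactant at its lowest located minimum, by 1.1 kcal/mol. For the second medium, at B3LYP-D3(BJ)/def2-SVP, in electronic energy, the SMD (solvation model based on density) continuum model of acetonitrile in place of the gas phase raises the barrier, counted from the reactant at its lowest located minimum, by 2.5 kcal/mol.

B: Where does the step end?

A: The step closes with a reaction energy that comes to -16.4 kcal/mol between the reactant and the product, each at its lowest located minimum, in electronic energy at ωB97M-V/def2-TZVP//B3LYP-D3(BJ)/def2-SVP in the gas phase.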